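`C[C:1](C)=[CH:9][CH2:5][O:4][S@:6](=O)c1ccco1`

You asked: if one saddle point can be quoted as several numbers, what does "the barrier" of this step mean?

Start with the ring in which the bonds change: at the transition state the reacting atoms C1, C9, C5, O4 and S6 form a ring of five atoms, in the reaction `C[C:1](C)=[CH:9][CH2:5][O:4][S@:6](=O)c1ccco1>>C[C:1](C)([CH:9]=[CH2:5])[S@@:6](=O)(c1ccco1)=[O:4]`. The step drawn here, read from left to right, is a [2,3] rearrangement of an allyl sulfinate to an allyl sulfone. On the left, C1 carries two methyl groups and is double-bonded to C9; C9 is joined to C5, C5 to O4, and O4 to the sulfur S6. C1-S6 forms and C5-O4 breaks. C9-C5 rises to a double bond, C1-C9 drops to a single bond, and O4-S6 rises to a double bond. The furan ring on S6 is drawn alike on both sides.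

So there are three things to ask. How high does the saddle point stand above the reactant? Does that height stay put when the kind of energy changes, and when the level of theory changes? And where does the step end?

Any height needs a convention: barriers are counted from the reactant at its lowest located minimum; unless something else is named they are given in electronic energy, in the gas phase, at ωB97M-V/def2-TZVP//B3LYP-D3(BJ)/def2-SVP. On that footing the step has a barrier in electronic energy above the reactant at its lowest located minimum at ωB97M-V/def2-TZVP//B3LYP-D3(BJ)/def2-SVP in the gas phase that comes to 36.4 kcal/mol.

Now change the kind of energy, one move at a time, with the structures left as they are. Zero-point energy is the opening move, and with it the step has a barrier in electronic energy with zero-point energy above the reactant at its lowest located minimum at ωB97M-V/def2-TZVP//B3LYP-D3(BJ)/def2-SVP in the gas phase that comes to 34.7 kcal/mol. Enthalpy comes next, with a barrier in enthalpy above the reactant at its lowest located minimum at ωB97M-V/def2-TZVP//B3LYP-D3(BJ)/def2-SVP in the gas phase that comes to 34.7 kcal/mol. The calculation then places a barrier in free energy (harmonic, 1 atm) above the reactant at its lowest located minimum at ωB97M-V/def2-TZVP//B3LYP-D3(BJ)/def2-SVP in the gas phase that comes to 34.4 kcal/mol.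

Soft vibrations can be handled another way. In the treatment after Grimme, each vibration's entropy lies between that of a harmonic oscillator and that of a free rotor, the softer the vibration the closer to the rotor, while zero-point energy and enthalpy stay harmonic. Treated that way, the step has a barrier in free energy (low modes after Grimme, 1 atm) above the reactant at its lowest located minimum at ωB97M-V/def2-TZVP//B3LYP-D3(BJ)/def2-SVP in the gas phase that comes to 34.6 kcal/mol.

The standard state is the remaining choice. With the other standard state, the harmonic treatment yields a barrier in free energy (harmonic, 1 M) above the reactant at its lowest located minimum at ωB97M-V/def2-TZVP//B3LYP-D3(BJ)/def2-SVP in the gas phase that comes to 34.4 kcal/mol. The treatment after Grimme yields a barrier in free energy (low modes after Grimme, 1 M) above the reactant at its lowest located minimum at ωB97M-V/def2-TZVP//B3LYP-D3(BJ)/def2-SVP in the gas phase that comes to 34.6 kcal/mol.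

What about the level of theory, with the geometries kept?

Level after level on the same structures (the saddle point and the minima on both sides, from B3LYP-D3(BJ)/def2-SVP), the barrier in electronic energy above the reactant at its lowest located minimum in the gas phase reads 35.4 kcal/mol at B3LYP-D3(BJ)/def2-SVP, 33.5 kcal/mol at B3LYP/6-31G(d), 42.3 kcal/mol at ωB97X-D/def2-SVP and 36.4 kcal/mol at ωB97M-V/def2-TZVP. Measured from the level that made the geometries, going from B3LYP-D3(BJ)/def2-SVP to B3LYP/6-31G(d)//B3LYP-D3(BJ)/def2-SVP, in electronic energy in the gas phase, lowers the barrier, counted from the reactant at its lowest located minimum, by 1.9 kcal/mol. Beside that, going from B3LYP-D3(BJ)/def2-SVP to ωB97X-D/def2-SVP//B3LYP-D3(BJ)/def2-SVP, in electronic energy in the gas phase, raises the barrier, counted from the reactant at its lowest located minimum, by 6.9 kcal/mol.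

Last, the far end of the path. The step has a reaction energy of 3.2 kcal/mol in electronic energy between the minima at the two ends of the path at B3LYP-D3(BJ)/def2-SVP in the gas phase. It also has a reaction energy of -9.7 kcal/mol in electronic energy between the minima at the two ends of the path at ωB97M-V/def2-TZVP//B3LYP-D3(BJ)/def2-SVP in the gas phase.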